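What can be read off before any energy is known? The step as drawn is `C/[N+:2]([O-:8])=[CH:7]/C#N.C/[N:9]=[CH:4]/CC(F)(F)F>>C[N:2]1[O:8][N:9](C)[C@H:4](CC(F)(F)F)[C@H:7]1C#N`. On the left, N2 carries a methyl group and O8, and its double-bonded neighbour C7 carries the cyano group. In the other partner, N9 carries a methyl group, and its double-bonded neighbour C4 carries a methylene group with a trifluoromethyl group on it. Each of the carbons C7 and C4 also bears one hydrogen. C7-C4 and O8-N9 are the two bonds that form. C7-N2 drops to a single bond, as does C4-N9. The product joins N2, O8, N9, C4 and C7 in a ring, with the cyano group on C7 and the side chain on C4.

As drawn, from left to right, this step is a 1,3-dipolar cycloaddition of a nitrone to an imine. This way round is one of two ways in which these two partners could add; calculation alone does not settle which way such partners take in an experiment.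

What has to be known about a structure before any number is read from it? Its source, to begin with. The saddle point and the minima on both sides were optimised at B3LYP-D3(BJ)/def2-SVP in the gas phase. At that saddle point the reacting atoms form a ring of five atoms, and the saddle point is exo. Every other level named here is a single point on these structures. Two questions stay open. How high is the barrier at each level? And how far does each value lie from the value at the geometry's own level?

Unless something else is named, an energy here is an electronic energy at B3LYP-D3(BJ)/def2-SVP in the gas phase and a barrier is counted from the separated molecules. The geometry's own level gives the step a 20.0 kcal/mol barrier at B3LYP-D3(BJ)/def2-SVP in the gas phase, in electronic energy, above the separated molecules. Keeping that basis set, the calculation has a 29.3 kcal/mol barrier at B3LYP/def2-SVP//B3LYP-D3(BJ)/def2-SVP in the gas phase, in electronic energy, above the separated molecules. Next in line stands a 27.2 kcal/mol barrier at M06-2X/def2-TZVP//B3LYP-D3(BJ)/def2-SVP in the gas phase, in electronic energy, above the separated molecules. One functional name remains, with two basis sets, and the first of them brings a 24.7 kcal/mol barrier at ωB97X-D/6-311+G(d,p)//B3LYP-D3(BJ)/def2-SVP in the gas phase, in electronic energy, above the separated molecules. The second brings a 27.6 kcal/mol barrier at ωB97X-D/def2-TZVP//B3LYP-D3(BJ)/def2-SVP in the gas phase, in electronic energy, above the separated molecules.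

What of the other end of the path? Between reactants and product, the geometry's own level has a 5.6 kcal/mol reaction energy at B3LYP-D3(BJ)/def2-SVP in the gas phase, in electronic energy, between the separate, relaxed molecules of the two sides. Keeping the basis set, the entry is a 13.3 kcal/mol reaction energy at B3LYP/def2-SVP//B3LYP-D3(BJ)/def2-SVP in the gas phase, in electronic energy, between the separate, relaxed molecules of the two sides. Next comes a 2.4 kcal/mol reaction energy at M06-2X/def2-TZVP//B3LYP-D3(BJ)/def2-SVP in the gas phase, in electronic energy, between the separate, relaxed molecules of the two sides. The first of the last pair gives a 3.2 kcal/mol reaction energy at ωB97X-D/6-311+G(d,p)//B3LYP-D3(BJ)/def2-SVP in the gas phase, in electronic energy, between the separate, relaxed molecules of the two sides. The second gives a 4.7 kcal/mol reaction energy at ωB97X-D/def2-TZVP//B3LYP-D3(BJ)/def2-SVP in the gas phase, in electronic energy, between the separate, relaxed molecules of the two sides.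

That leaves the second question, taken in the same order of levels. For the level with the same basis set, from B3LYP-D3(BJ)/def2-SVP to B3LYP/def2-SVP//B3LYP-D3(BJ)/def2-SVP the barrier, counted from the separated molecules, rises by 9.3 kcal/mol; both barriers are in electronic energy in the gas phase. Next, from B3LYP-D3(BJ)/def2-SVP to M06-2X/def2-TZVP//B3LYP-D3(BJ)/def2-SVP the barrier, counted from the separated molecules, rises by 7.2 kcal/mol; both barriers are in electronic energy in the gas phase. For the first of the last pair, from B3LYP-D3(BJ)/def2-SVP to ωB97X-D/6-311+G(d,p)//B3LYP-D3(BJ)/def2-SVP the barrier, counted from the separated molecules, rises by 4.7 kcal/mol; both barriers are in electronic energy in the gas phase. For the second, from B3LYP-D3(BJ)/def2-SVP to ωB97X-D/def2-TZVP//B3LYP-D3(BJ)/def2-SVP the barrier, counted from the separated molecules, rises by 7.6 kcal/mol; both barriers are in electronic energy in the gas phase.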